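`CCC(=O)[N-:7][N+:8](C)=[CH2:6].C[C:5]#[CH:2]>>CCC(=O)[N:7]1[N:8](C)[CH2:6][C:5](C)=[CH:2]1`

`CCC(=O)[N-:7][N+:8](C)=[CH2:6].CO[C:5]#[CH:2]>>CCC(=O)[N:7]1[N:8](C)[CH2:6][C:5](OC)=[CH:2]1`

The two reactions shown share their class: either one, taken from left to right as drawn, is a 1,3-dipolar cycloaddition of an azomethine imine to an alkyne.

The one change: the methyl member has a methyl group on C5, and the methoxy member has a methoxy group there, bonded to C5 through its oxygen. Left-hand side of each reaction, two molecules. One is the azomethine imine, shared by both members: a chain of C6, N8 and N7, with C6 a methylene carbon, a methyl group on N8 and a propanoyl group on N7. N8 carries the formal positive charge and N7 the formal negative charge. The other molecule is the alkyne, with the varied group on C5 and a hydrogen on C2. Right-hand side, one molecule: a ring of five atoms, N7, N8, C6, C5 and C2. Two bonds are new, C6-C5 and N7-C2. C6-N8 is double on the left and drops to a single bond on the right. C5-C2 is triple on the left and double on the right. The formal charges on N7 and N8 are gone. On both sides, the varied group sits directly on C5, an atom whose bonds change.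

One definition serves both members: right-hand side less left-hand side, taken between the separate, relaxed molecules of the two sides; what is compared throughout is the electronic reaction energy at B3LYP-D3(BJ)/def2-SVP; the structures of reactants and products were optimised once, in the gas phase, and both media use them; reaction energies are ranked with their signs, the more negative being the lower, and not ranked at 1.0 kcal/mol or less apart.

The methyl member's reaction energy in the gas phase amounts to -61.2 kcal/mol, the methoxy member's to -71.8 kcal/mol: a difference of 10.6 kcal/mol, and the methoxy member lies lower.

For the reaction energy in a conductor-like polarizable continuum model of toluene the calculation returns -59.3 kcal/mol for the methyl member and -69.5 kcal/mol for the methoxy member: the methoxy member is lower in reaction energy by 10.2 kcal/mol.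

On paper, the methoxy member's reaction forwards and the methyl member's backwards add up to an exchange, whose energy is the methoxy member's reaction energy less the methyl member's.

The step from the gas phase to the conductor-like model of toluene changes the reaction energy of the methyl member by +1.9 kcal/mol and that of the methoxy member by +2.3 kcal/mol; with its sign, the difference is -10.6 kcal/mol before and -10.2 kcal/mol after the change, 0.4 kcal/mol apart.

For this class the count runs over 263 pairs, which draw on 257 reactions: 0.3 kcal/mol is the median size of a difference's change, 3.1 kcal/mol that of a reaction energy's shift; in eight pairs out of ten the change is 0.7 kcal/mol or less; a lower member is named in the gas phase in 197 pairs; in the conductor-like model of toluene that member stays lower in 191, gives way in none, and the call is too close in 6; this pair is one of the pairs counted for the class.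

If a further pair from the class is to be judged, take the difference in the conductor-like model of toluene to be its value in the gas phase: within 0.7 kcal/mol of that value eight times out of ten; in 191 of the 197 ranked pairs the lower member stays the same; single reaction energies are shifted at least twice as much, 3.1 kcal/mol against 0.3 kcal/mol in the median; what is measured is the change of medium, not the error of the continuum model.

This pair: a change of 0.4 kcal/mol in the difference, within the 0.7 kcal/mol that covers eight pairs in ten; the ranking is the same both times: the methoxy member lies lower in the gas phase and in the conductor-like model of toluene.

How often such an estimate holds was counted on some computed cases of the class; for further cases it may hold less often.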